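How far does this step's barrier move between two kinds of calculation, and what may I allow for on a next step of its class?

Begin with the groups at the reacting atoms as drawn in `O=[C:2]=[CH2:8].NC[CH2:5][NH2:4]>>O=[CH:2][CH3:8].[H]/[N:4]=[CH:5]\CN`: C2 bears the oxygen, C8 is a methylene end, C5 bears an aminomethyl group, and N4 is the amino nitrogen next to C5. What changes in this step is this: two carbon-hydrogen bonds form, a carbon-hydrogen bond breaks, a hydrogen-nitrogen bond breaks, a carbon-nitrogen single bond becomes a double bond and a carbon-carbon double bond becomes a single bond; the class of this step holds steps that start from two molecules, taken from a public data set and computed anew, that share one pattern of such changes with it. The sorting looks at the changing bonds and at which of them share an atom, at nothing beyond in the molecules; the members hold up to 10 non-hydrogen atoms.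

The first molecule is the ketene `[CH2:8]=[C:2]=O`, a chain of two carbons and an oxygen with double bonds on both sides of C2. The second is ethylenediamine, `NC[CH2:5][NH2:4]`, and one of its two ends reacts: C5 carries H5 and a second hydrogen, and N4 carries H4 and a second hydrogen. Two hydrogens pass to the ketene. H5 crosses from C5 to C2: C2-H5 forms and C5-H5 breaks. H4 crosses from N4 to C8: C8-H4 forms and N4-H4 breaks. C5-N4 rises to a double bond, and C8-C2 drops to a single bond. At the saddle point the reacting atoms form a ring of six atoms. Two new molecules come out: acetaldehyde, `[CH3:8][CH:2]=O`, with a methyl group at C8 and a hydrogen at C2, and the imine `[H]/[N:4]=[CH:5]\CN`, with its new double bond between C5 and N4.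

Electronic energies in the gas phase, barriers from the separated molecules; both levels on geometries from B3LYP-D3(BJ)/def2-SVP. This step's barrier reads 53.2 kcal/mol at B3LYP/def2-SVP and 46.7 kcal/mol at B3LYP-D3(BJ)/def2-SVP, a move by -6.5 kcal/mol. Eight of ten of the 62 steps of its class computed alike show a move between -6.9 kcal/mol and -4.6 kcal/mol, with a median of -5.6 kcal/mol: this step lies inside that span. What carries over to a next step computed alike is the barrier at B3LYP/def2-SVP plus the class's median, with an allowance of 1.3 kcal/mol, as an estimate of the barrier at B3LYP-D3(BJ)/def2-SVP: the sum lay that near in eight of ten or more of the steps counted. Taken as it is, this step's barrier at B3LYP/def2-SVP misses the one at B3LYP-D3(BJ)/def2-SVP by 6.5 kcal/mol; the class's median added gives a sum of 47.6 kcal/mol, 0.9 kcal/mol away: within the allowance. The 62 steps counted include this step.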